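I start with the drawn structures. In `[NH2:6][CH2:9][OH:5]`, the carbon C9 carries both N6 and O5, and H6 sits on N6. In `[H]/[N:2]=[N:1]\N=C`, N1 and N2 share a double bond, N2 bears one hydrogen, and N1 bears a further nitrogen with a methylene end. The products are `[CH2:9]=[NH:6]` and `C=N[N:1]([NH2:2])[OH:5]`. So H6 passes from N6 to N2, and O5 passes from C9 to N1. Two bonds form: H6-N2 and O5-N1. Two bonds break: N6-H6 and C9-O5. C9-N6 rises to a double bond. N1-N2 drops to a single bond. At the transition state, the reacting atoms form a ring of six atoms. I have the step, so I turn to the energies.

The saddle point and the minima on both sides were optimised at B3LYP-D3(BJ)/def2-SVP. Every other level is a single point on those geometries. How high is the saddle point at the geometry's own level? What does each other level give on those structures, and how far does each barrier lie from the first one? I fix the convention now: energies are given in electronic energy at B3LYP-D3(BJ)/def2-SVP in the gas phase, unless something else is named, and a barrier is counted from the separated molecules. The calculation places the saddle point at a barrier of 45.3 kcal/mol in electronic energy above the separated molecules at B3LYP-D3(BJ)/def2-SVP in the gas phase. For the overall change I note a 32.4 kcal/mol reaction energy in electronic energy between the separate, relaxed molecules of the two sides at B3LYP-D3(BJ)/def2-SVP in the gas phase.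

I take the other levels one at a time. I begin with the one that shares its basis set with the geometry's level. Its single points yield a barrier of 50.3 kcal/mol in electronic energy above the separated molecules at B3LYP/def2-SVP//B3LYP-D3(BJ)/def2-SVP in the gas phase. For the overall change I note a 32.9 kcal/mol reaction energy in electronic energy between the separate, relaxed molecules of the two sides at B3LYP/def2-SVP//B3LYP-D3(BJ)/def2-SVP in the gas phase. Set against B3LYP-D3(BJ)/def2-SVP, B3LYP/def2-SVP//B3LYP-D3(BJ)/def2-SVP raises the barrier, counted from the separated molecules, by 5.0 kcal/mol, both in electronic energy in the gas phase.

Two levels remain, and they share a basis set of their own. I take the first of them. Its single points yield a barrier of 63.2 kcal/mol in electronic energy above the separated molecules at M06-2X/def2-TZVP//B3LYP-D3(BJ)/def2-SVP in the gas phase. The two sides come to a 36.2 kcal/mol reaction energy in electronic energy between the separate, relaxed molecules of the two sides at M06-2X/def2-TZVP//B3LYP-D3(BJ)/def2-SVP in the gas phase. Set against B3LYP-D3(BJ)/def2-SVP, M06-2X/def2-TZVP//B3LYP-D3(BJ)/def2-SVP raises the barrier, counted from the separated molecules, by 17.9 kcal/mol, both in electronic energy in the gas phase.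

Now the last one. Here I read a barrier of 61.0 kcal/mol in electronic energy above the separated molecules at ωB97M-V/def2-TZVP//B3LYP-D3(BJ)/def2-SVP in the gas phase. The two sides come to a 35.8 kcal/mol reaction energy in electronic energy between the separate, relaxed molecules of the two sides at ωB97M-V/def2-TZVP//B3LYP-D3(BJ)/def2-SVP in the gas phase. Set against B3LYP-D3(BJ)/def2-SVP, ωB97M-V/def2-TZVP//B3LYP-D3(BJ)/def2-SVP raises the barrier, counted from the separated molecules, by 15.7 kcal/mol, both in electronic energy in the gas phase.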